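The bonds to be broken in `CCOC(=O)c1cccc([C:10]2=[CH:1][C:5](=[O:2])[C:3](=[O:7])[O:9]2)c1>>CCOC(=O)c1cccc([C:10]([CH:1]=[C:5]=[O:2])=[O:9])c1.[C-:3]#[O+:7]` are O9-C3 and C3-C5, and no bond is marked as forming. The step drawn here, read from left to right, is a loss of carbon monoxide from a furan-2,3-dione to an alpha-oxoketene.

The ring of the reactant holds five atoms: C10, C1, C5, C3 and O9. C3 carries O7 and is bonded to C5 and O9 in that ring, so cutting O9-C3 and C3-C5 opens the ring and sets C3 and O7 free as one small molecule, in which C3-O7 rises to a triple bond. In the open chain, C1-C10 drops to a single bond and O9-C10 rises to a double bond. C5-C1 rises to a double bond as well, and C5 keeps O2 and ends as the ketene carbon. The aryl ring with its ester group stands on C10.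

The saddle point and the minima on both sides were optimised at B3LYP-D3(BJ)/def2-SVP, and each further level here is a single point on those geometries. How high is the barrier at the level of the geometry? What does going to each other level do to it, in which direction and by how much? And what is the reaction energy at each level? What follows is electronic energy at B3LYP-D3(BJ)/def2-SVP in the gas phase wherever nothing else is named, with each barrier counted from the reactant at its lowest located minimum.

Take the shifts one level at a time, starting from the level of the geometry. In electronic energy in the gas phase, the change from B3LYP-D3(BJ)/def2-SVP to M06-2X/def2-TZVP//B3LYP-D3(BJ)/def2-SVP raises the barrier, counted from the reactant at its lowest located minimum, by 1.1 kcal/mol. Two further levels share one functional and differ in basis set. For the first of the pair, in electronic energy in the gas phase, the change from B3LYP-D3(BJ)/def2-SVP to PBE0-D3(BJ)/def2-SVP//B3LYP-D3(BJ)/def2-SVP raises the barrier, counted from the reactant at its lowest located minimum, by 6.3 kcal/mol. For the second, in electronic energy in the gas phase, the change from B3LYP-D3(BJ)/def2-SVP to PBE0-D3(BJ)/def2-TZVP//B3LYP-D3(BJ)/def2-SVP raises the barrier, counted from the reactant at its lowest located minimum, by 4.1 kcal/mol. One level remains, with a functional of its own. In electronic energy in the gas phase, the change from B3LYP-D3(BJ)/def2-SVP to ωB97M-V/def2-TZVP//B3LYP-D3(BJ)/def2-SVP moves the barrier, counted from the reactant at its lowest located minimum, by 0.1 kcal/mol, which counts as about the same.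

With the shifts told, what are the barriers themselves? With the saddle point and the minima on both sides kept as optimised at B3LYP-D3(BJ)/def2-SVP, the barrier in electronic energy above the reactant at its lowest located minimum in the gas phase comes to 27.9 kcal/mol at B3LYP-D3(BJ)/def2-SVP, 29.0 kcal/mol at M06-2X/def2-TZVP, 34.2 kcal/mol at PBE0-D3(BJ)/def2-SVP, 32.0 kcal/mol at PBE0-D3(BJ)/def2-TZVP and 27.8 kcal/mol at ωB97M-V/def2-TZVP.

Now the reaction energies. The step from `CCOC(=O)c1cccc(C2=CC(=O)C(=O)O2)c1` to `CCOC(=O)c1cccc(C(=O)C=C=O)c1` and `[C-]#[O+]` carries a 21.6 kcal/mol reaction energy in electronic energy between the separate, relaxed molecules of the two sides at B3LYP-D3(BJ)/def2-SVP in the gas phase. Taking the levels in the same sequence, the calculation next arrives at a 14.4 kcal/mol reaction energy in electronic energy between the separate, relaxed molecules of the two sides at M06-2X/def2-TZVP//B3LYP-D3(BJ)/def2-SVP in the gas phase. The pair that shares one functional comes with a 29.4 kcal/mol reaction energy in electronic energy between the separate, relaxed molecules of the two sides at PBE0-D3(BJ)/def2-SVP//B3LYP-D3(BJ)/def2-SVP in the gas phase and a 24.6 kcal/mol reaction energy in electronic energy between the separate, relaxed molecules of the two sides at PBE0-D3(BJ)/def2-TZVP//B3LYP-D3(BJ)/def2-SVP in the gas phase. The remaining level closes the series with a 13.7 kcal/mol reaction energy in electronic energy between the separate, relaxed molecules of the two sides at ωB97M-V/def2-TZVP//B3LYP-D3(BJ)/def2-SVP in the gas phase.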